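`C[N+:5]([B-:3](F)(F)[CH2:8][C:1](C(F)F)=[CH2:7])=[CH2:9]`

Six atoms make up the ring in which the bonds change: C9, N5, B3, C8, C1 and C7. The step as drawn is `C[N+:5]([B-:3](F)(F)[CH2:8][C:1](C(F)F)=[CH2:7])=[CH2:9]>>C[N:5]([B:3](F)F)[CH2:9][CH2:7][C:1](C(F)F)=[CH2:8]`. The step drawn here, read from left to right, is a transfer of the allyl group from boron to the imine carbon within the adduct of an allylborane with an imine, over a ring of six, giving an aminoborane.

Read from the drawing, N5 carries a methyl group and a formal positive charge, while B3 carries two fluorines and a formal negative charge. C1 bears a difluoromethyl group and is joined to both C7 and C8. The new bond C7-C9 forms and C8-B3 breaks. Around the ring, C7-C1 drops to a single bond, C1-C8 rises to a double bond and N5-C9 drops to a single bond. The formal charges on N5 and B3 are gone in the product. In the optimised saddle point the six atoms lie in a chair.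

How high does that saddle point stand? From which starting point is the count made, and how far does the answer move with the method?

For what follows, the level is ωB97M-V/def2-TZVP//B3LYP-D3(BJ)/def2-SVP in the gas phase, the energies are given in electronic energy and a barrier is counted from the reactant at its lowest located minimum, unless something else is named. The saddle point carries a barrier of 11.3 kcal/mol above the reactant at its lowest located minimum, in electronic energy at ωB97M-V/def2-TZVP//B3LYP-D3(BJ)/def2-SVP in the gas phase. The path offers a second starting point, and from it the same saddle point has a barrier of 9.5 kcal/mol above the minimum at the reactant end of the path, in electronic energy at ωB97M-V/def2-TZVP//B3LYP-D3(BJ)/def2-SVP in the gas phase.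

What becomes of the barrier when the geometries stay and the energy method changes? With the saddle point and the minima on both sides kept as optimised at B3LYP-D3(BJ)/def2-SVP, the barrier in electronic energy above the reactant at its lowest located minimum in the gas phase comes to 7.5 kcal/mol at B3LYP-D3(BJ)/def2-SVP, 6.9 kcal/mol at B3LYP-D3(BJ)/6-31G(d), 10.8 kcal/mol at ωB97X-D/6-311+G(d,p), 9.2 kcal/mol at ωB97X-D/def2-SVP and 11.3 kcal/mol at ωB97M-V/def2-TZVP. Each alternative can then be set against the level of the geometries. A change of basis set alone comes first: with B3LYP-D3(BJ)/def2-SVP as the reference, B3LYP-D3(BJ)/6-31G(d)//B3LYP-D3(BJ)/def2-SVP moves the barrier, counted from the reactant at its lowest located minimum, by no more than 0.6 kcal/mol, in electronic energy in the gas phase: the two values count as about the same. A change of functional on the same basis set is the next case: with B3LYP-D3(BJ)/def2-SVP as the reference, ωB97X-D/def2-SVP//B3LYP-D3(BJ)/def2-SVP gives a barrier, counted from the reactant at its lowest located minimum, that is 1.7 kcal/mol higher, in electronic energy in the gas phase. The third pairing changes both: with B3LYP-D3(BJ)/def2-SVP as the reference, ωB97X-D/6-311+G(d,p)//B3LYP-D3(BJ)/def2-SVP gives a barrier, counted from the reactant at its lowest located minimum, that is 3.3 kcal/mol higher, in electronic energy in the gas phase.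

The path ends with a reaction energy that comes to -23.0 kcal/mol between the minima at the two ends of the path, in electronic energy at B3LYP-D3(BJ)/def2-SVP in the gas phase. The same two minima show a reaction energy that comes to -23.6 kcal/mol between the minima at the two ends of the path, in electronic energy at ωB97M-V/def2-TZVP//B3LYP-D3(BJ)/def2-SVP in the gas phase.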